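The first reaction is `O=[C:5]=[CH2:1].O=[CH:11]NO>>O=[CH:5][CH2:1][C:11](=O)NO`, and the second reaction is `C/[CH:9]=[CH:3]\O.C=[C:8](C)[NH2:4]>>C=[C:8](C)[CH:9](C)[CH:3](O)[NH2:4]`. Which has the higher barrier, the ketene slipping into the formyl carbon-hydrogen bond of hydroxyformamide or the enol slipping into the carbon-nitrogen bond of the enamine, and how far apart do the two stand in electronic energy and in free energy?

The first reaction brings a ketene to a formamide. The ketene, `O=[C:5]=[CH2:1]`, is a short run of double bonds: the methylene end C1 is double-bonded to C5, and C5 is double-bonded to an oxygen. C5 carries no hydrogen in the drawing; both hydrogens of this molecule sit on C1.

The formamide, `O=[CH:11]NO`, is hydroxyformamide. C11 is its formyl carbon: it bears the carbonyl oxygen, the hydrogen H11 and a nitrogen, and that nitrogen carries a hydroxyl group and one hydrogen of its own. The nitrogen and its hydroxyl group pass through the reaction with their atoms in place.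

Reading the drawing from left to right, two bonds form and one breaks. C11-H11 breaks. C5-H11 forms, and C1-C11 forms, a new carbon-carbon bond. C1-C5 drops to a single bond. The reacting atoms form a ring of four atoms at the transition state.

The product, `O=[CH:5][CH2:1][C:11](=O)NO`, is a chain of three carbons, C5, C1 and C11. C5 now bears the former H11 and its oxygen: an aldehyde group. C1 is a methylene between two carbonyl carbons. C11 has kept its oxygen and its nitrogen and is now the carbonyl carbon of an amide on that chain. A formyl group stands at both ends of the reaction, on a nitrogen at the start and on a carbon at the close.

The second reaction brings an enol to an enamine. The enol, `C/[CH:9]=[CH:3]\O`, has a double bond between C3 and C9; C3 bears the hydroxyl group, C9 bears a methyl group, and each of these carbons carries one hydrogen. The enamine, `C=[C:8](C)[NH2:4]`, has C8 at its core, with a methylene end double-bonded to it, a methyl group, and the amino nitrogen N4.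

Here the bond that gives way joins carbon to nitrogen. C8-N4 breaks. C8-C9 forms, a new carbon-carbon bond, and N4-C3 forms, a new carbon-nitrogen bond. C3-C9 drops to a single bond. The reacting atoms again form a ring of four atoms at the transition state.

The product, `C=[C:8](C)[CH:9](C)[CH:3](O)[NH2:4]`, bears the hydroxyl group and the amino group on the same carbon, C3. C9 stands next to it with its methyl group, and C8 now hangs on C9, still with its methyl group and its double-bonded methylene end. N4 has changed its carbon; it carries its two hydrogens throughout.

The drawings part in what travels: a hydrogen in the one, an amino nitrogen in the other. Their groups differ too. The first reaction ends with two carbonyl groups and no carbon-carbon double bond, while the second ends with one carbon-carbon double bond and no carbonyl group anywhere. Yet they share a plan. In each, a carbon-carbon double bond opens and a single bond of the other molecule is split, with its two ends going to the two carbons of that double bond. Read against each other, in the first reaction a hydrogen is among the atoms whose bonds form or break, in the second reaction none is; both start from two molecules and end as one; the two are paired because their electronic barriers lie within 5.0 kcal/mol, their heavy atoms within three, they share no molecule and are not of one class.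

Look again at where the bonds to hydrogen sit. In the ketene and formamide drawing, H11 is bonded to C11 at the start and to C5 at the close. In the enol and enamine drawing, the named atoms are C3, C9, C8 and N4, all of them heavy atoms.

Each barrier is counted from the separated molecules; all stand at ωB97M-V/def2-TZVP on geometries from B3LYP-D3(BJ)/def2-SVP in the gas phase. A frequency calculation at B3LYP-D3(BJ)/def2-SVP gives the zero-point and thermal terms; the temperature is 298.15 K.

The first reaction's barrier in kcal/mol: electronic energy 54.4; with zero-point energy 55.1; enthalpy 53.8; free energy (harmonic, 1 atm) 66.6; free energy (low modes after Grimme, 1 M) 64.8. The barrier of the second reaction, kind by kind, in kcal/mol: 59.1 (electronic energy), 59.7 (with zero-point energy), 58.7 (enthalpy), 72.7 (free energy, harmonic, 1 atm), 71.0 (free energy, low modes after Grimme, 1 M).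

Moving the standard state from 1 atm to 1 M lowers both free-energy barriers by 1.9 kcal/mol at 298.15 K (RT ln 24.46): in each reaction two molecules become one saddle point. The low modes' treatment after Grimme moves the first reaction's barrier by about 0.0 and the second's by about +0.2 kcal/mol in the last step, apart from the standard state.

The second reaction's barrier is the higher in both: by 4.7 kcal/mol in electronic energy and by 6.2 kcal/mol in free energy (low modes after Grimme, 1 M), a gap wider by 1.5 kcal/mol. Step by step, the first reaction's barrier less the second's changes by +0.1 with zero-point energy, by -0.3 on the way to enthalpy, by -1.2 on the way to free energy and by -0.1 kcal/mol in the last step; a plus raises the first reaction's barrier against the second's. Of the four steps the step to free energy moves the gap most; among pairs of this kind (a hydrogen at the changing bonds in one reaction alone; both from two molecules to one) chosen as this one is, computed alike, in which one step leads at all, it is that step in 42 of every 100. From enthalpy to free energy (harmonic, 1 atm) the second reaction's barrier shifts by +14.0 and the first reaction's by +12.8 kcal/mol; 1.2 kcal/mol lies between the two steps, and the higher one is the second reaction's. The first reaction's step from enthalpy to free energy (harmonic, 1 atm), +12.8 kcal/mol, by its parts: +10.6 from translation, +4.4 from rotation, -2.2 kcal/mol from vibrations. The second reaction's step from enthalpy to free energy (harmonic, 1 atm), +14.0 kcal/mol, by its parts: +10.7 from translation, +6.0 from rotation, -2.7 kcal/mol from vibrations. The gap between the two steps comes from the motion of whole molecules (translation and rotation), 1.7 kcal/mol; 0.5 kcal/mol of it is taken back by the vibrations; in 82 of 100 pairs of this kind in which this step leads the larger of the two differences comes from the motion of whole molecules. This pair's two zero-point steps are about the same; in 67 of 100 pairs of this kind the zero-point step is the lower where a hydrogen is among the atoms whose bonds form or break; this share is counted over all pairs of the kind, and asks only which zero-point step is the lower.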